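Start with the groups on and next to the reacting atoms, and read them from the drawing: `CC[S:6]([CH2:7][CH3:1])=[N:5]C(=O)C(F)F>>[CH2:1]=[CH2:7].CC[S:6][NH:5]C(=O)C(F)F`. As drawn, from left to right, this step is a syn elimination of a sulfilimine over five centres, the nitrogen taking the beta hydrogen, giving an alkene and a sulfenamide. What sits on the sulfur? S6 carries two ethyl groups and a double bond to N5. The reacting ethyl group is the one labelled C7 and C1: C7 is its methylene carbon, joined to S6, and C1 is its methyl end, which bears H1. And what sits on the nitrogen? N5 carries one substituent, a difluoroacetyl group, whose carbonyl carbon is joined to N5 and whose other carbon bears two fluorine atoms and a hydrogen. Which bonds change, then? Two bonds break, H1-C1 and C7-S6, and one forms, H1-N5. C1-C7 rises to a double bond, and you now have these two carbons as ethene, a molecule of its own. N5 now bears the former H1 and the difluoroacetyl group, and S6 now bears the remaining ethyl group and a single bond to N5. Both barriers count from the reactant at its lowest located minimum, at B3LYP-D3(BJ)/def2-SVP in the gas phase, with geometries and harmonic frequencies of that level; in this class one molecule passes through the saddle point. The energy that vibrations keep at absolute zero, the zero-point energy, differs between starting point and saddle point: that difference is added to the electronic barrier. A barrier of 19.2 kcal/mol with zero-point energy stands beside this step's electronic barrier of 23.1 kcal/mol: the correction is -3.9 kcal/mol. The corrections of 95 counted steps of the class have a median of -3.7 kcal/mol; four fifths lie from -3.9 kcal/mol to -3.5 kcal/mol; the step told here lies at the lower end of that range. Once 3.7 kcal/mol was taken off, the electronic barrier came within the margin, 0.2 kcal/mol, of the barrier with zero-point energy in at least four of five counted steps; estimate a further step likewise. The rule's answer for this step is 19.4 kcal/mol, the calculated barrier 19.2 kcal/mol; they part by 0.2 kcal/mol: inside the margin. This step's electronic barrier is better taken from ωB97M-V/def2-TZVP, which on the same geometries gives 35.2 kcal/mol.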